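`O=c1o[cH:5][cH:9][cH:3][c:1]1C(F)(F)F.CC(C)(C)[C:7]#[CH:8]>>CC(C)(C)[C:7]1=[CH:8][C@H:5]2OC(=O)[C@:1]1(C(F)(F)F)[CH:3]=[CH:9]2`

`O=c1o[cH:5][cH:9][cH:3][c:1]1C(F)(F)F.c1coc([C:7]#[CH:8])c1>>O=C1O[C@H:5]2[CH:9]=[CH:3][C@:1]1(C(F)(F)F)[C:7](c1ccco1)=[CH:8]2`

As drawn, from left to right, either reaction is a Diels-Alder reaction of a 2-pyrone with an alkyne.

The single change between the two structures is the group on alkyne carbon C7: a tert-butyl group in the tert-butyl member and a 2-furyl group, attached through the furan carbon next to the ring oxygen, in the 2-furyl member. The other alkyne carbon, C8, carries a hydrogen in both. The pyrone partner is common to the two reactions. It is a six-membered ring containing one ring oxygen and a carbonyl group, with a trifluoromethyl group on C1, the ring carbon bonded to the carbonyl carbon. C5, at the far end of the diene, is bonded to the ring oxygen and carries a hydrogen, as do C3 and C9 between them. In both members, C1-C7 forms and C5-C8 forms, and no bond breaks as drawn. C3-C9 rises to a double bond, whereas C1-C3 and C9-C5 drop to single bonds. C7-C8 is a triple bond in the alkyne and a double bond in the product. The varied group therefore sits directly on an atom that acquires a new bond, and C7 is bonded to C8, the other alkyne atom that acquires one. Each product is a bridged bicyclic lactone. A new six-membered carbocycle contains two carbon-carbon double bonds, and the ester unit spans it as a bridge.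

Both media use one set of geometries, optimised in the gas phase; no lower barrier is named where the two lie within 1.0 kcal/mol; every barrier below is an electronic energy at B3LYP-D3(BJ)/def2-SVP; a barrier means, for both members, the height above the separated molecules.

The tert-butyl member's barrier stands at 18.9 kcal/mol and the 2-furyl member's at 12.9 kcal/mol in the gas phase; the 2-furyl member's is the lower by 6.0 kcal/mol.

The tert-butyl member comes to a barrier of 19.7 kcal/mol in a conductor-like polarizable continuum model of acetonitrile, the 2-furyl member to one of 13.4 kcal/mol; the 2-furyl member's is the lower by 6.3 kcal/mol.

Set against the gas phase, the conductor-like model of acetonitrile moves the tert-butyl member's barrier by +0.8 kcal/mol and the 2-furyl member's by +0.5 kcal/mol; taken as the 2-furyl member's barrier less the tert-butyl member's, the gap is -6.0 kcal/mol in the gas phase and -6.3 kcal/mol in the conductor-like model of acetonitrile, a move of 0.3 kcal/mol.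

Among 533 counted pairs that 315 reactions of the class form, the sizes of the moves have these medians: 1.2 kcal/mol for a barrier, 0.5 kcal/mol for a gap; for eight of ten gaps the move is 0.9 kcal/mol or less; where the gap is called in the gas phase, in 344 pairs, the order holds in the conductor-like model of acetonitrile in 308, turns in none and is too close to call in 36; this pair is one of those counted.

As for a further pair of this class, the gap in the gas phase stands for the gap in the conductor-like model of acetonitrile, give or take 0.9 kcal/mol in eight cases of ten; a single barrier is another matter: its median move, 1.2 kcal/mol, is at least twice the gap's, 0.5 kcal/mol; none of these numbers says how accurate the continuum model is.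

The gap of this pair moves by 0.3 kcal/mol, which lies within the 0.9 kcal/mol that covers eight cases of ten; the 2-furyl member has the lower barrier in the gas phase and in the conductor-like model of acetonitrile alike: the order holds.

How often such an estimate holds was counted on some computed cases of the class; for further cases it may hold less often.

Outside that comparison, on the same geometries, the more reliable ωB97M-V/def2-TZVP gives gas-phase barriers of 26.0 kcal/mol for the tert-butyl member and 22.8 kcal/mol for the 2-furyl member.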